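Start at the reactant end of the path, with the reaction as drawn: `CN(C)C(=O)[C:2]1=[CH:6][CH2:8][S:5](=O)(=O)[CH2:7]1>>CN(C)C(=O)[C:2]([CH:6]=[CH2:8])=[CH2:7].O=[S:5]=O`. What can be trusted with no calculation at all is the drawing, so read that with care. The ring has five members: C2, C6, C8, S5 and C7. S5 carries two oxygens and is bonded to the two methylene carbons, C7 and C8. C2 and C6 share the ring's double bond, and C2 also bears the dimethylamide group. C7 is joined to C2, which completes the ring.

As drawn, from left to right, this step is a cheletropic loss of sulfur dioxide from a 3-sulfolene to a diene.

Compare the two sides of the arrow and the list of changes is fixed. C8-S5 breaks and C7-S5 breaks, and S5 leaves the ring with both its oxygens. Among the carbons, C8-C6 rises to a double bond, C2-C7 rises to a double bond, and C6-C2 drops to a single bond. The open chain of four carbons carries the dimethylamide group on C2.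

That much is bookkeeping. The drawing is silent on everything else, and each open point has to be put as a question. How many stages does the path have? Where on it does the transition state lie? How high is that transition state? Do the two bonds to sulfur change together or one after the other? And how much of those two bonds is left toward the close of the stretch in which the bonds change?

Any answer needs its terms stated. Energies are given in electronic energy at B3LYP-D3(BJ)/def2-SVP in the gas phase, unless something else is named, and a barrier is counted from the minimum at the reactant end of the path. In the same way, bond orders are Wiberg bond orders in the IAO basis.

Take the stages. The path has a single stage. Next comes the position of the top. The transition state lies at 46% of the stretch of the path in which the bonds change. Judged by how far the bond changes have come, the transition state is central.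

Now the atoms at that top, above all the two bonds to sulfur. At 46% of the stretch of the path in which the bonds change the electronic energy at B3LYP-D3(BJ)/def2-SVP in the gas phase is 18.6 kcal/mol above the minimum at the reactant end of the path, with C8-S5 at 2.41 Å (bond order 0.30), C7-S5 at 2.23 Å (0.40).

The height needs a figure of its own. The climb to this point comes out as an 18.6 kcal/mol barrier in electronic energy above the minimum at the reactant end of the path at B3LYP-D3(BJ)/def2-SVP in the gas phase. The same saddle point carries a 33.6 kcal/mol barrier in electronic energy above the minimum at the reactant end of the path at ωB97M-V/def2-TZVP//B3LYP-D3(BJ)/def2-SVP in the gas phase.

Can one geometry settle how the two bonds to sulfur run against each other? Each needs its own mark along the stretch. C8-S5 is half changed at 39% of the stretch of the path in which the bonds change, and C7-S5 is half changed at 47% of that stretch.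

The last check concerns the two bonds to sulfur toward the close of the stretch: how much of each is left? At 98% of the stretch of the path in which the bonds change the electronic energy at B3LYP-D3(BJ)/def2-SVP in the gas phase is 7.4 kcal/mol above the minimum at the reactant end of the path, with C8-S5 at 2.94 Å (bond order 0.04), C7-S5 at 2.79 Å (0.08). The point at 98% of that stretch is not the path's end: its energy stands 4.0 kcal/mol above the minimum at the product end of the path. The step carries a 3.4 kcal/mol reaction energy in electronic energy between the minima at the two ends of the path at B3LYP-D3(BJ)/def2-SVP in the gas phase. For steps of this kind the more reliable ωB97M-V/def2-TZVP puts the reaction energy about 13 kcal/mol higher than B3LYP-D3(BJ)/def2-SVP does, which would make it about +16 kcal/mol for this step.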